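What do the structures as drawn actually put on and next to the reacting atoms? `COC(=O)[C:5]#[N+:6][N-:8]C.CCC[C:3]#[N:1]>>CCC[c:3]1[n:8](C)[n:6][c:5](C(=O)OC)[n:1]1` On the left, C5 carries the ester group and is triply bonded to N6, which bears the positive formal charge. N8, next to N6, bears the negative formal charge and a methyl group. In the nitrile, C3 carries a propyl chain and N1 is the bare end of the triple bond. On the right, C5-N1 and N8-C3 are new bonds, and C3, N8, N6, C5 and N1 make up a ring of five atoms in the product. The step drawn here, read from left to right, is a 1,3-dipolar cycloaddition of a nitrile imine to a nitrile.

The drawing stops there. How high is the saddle point between the two sides, and how much of that number belongs to the level that delivers it? The saddle point and the minima on both sides were optimised at B3LYP-D3(BJ)/def2-SVP. Every other level that appears below is a single point on those geometries. What has to be settled before any energy is quoted? The level is B3LYP-D3(BJ)/def2-SVP in the gas phase and the energies are given in electronic energy, unless something else is named; a barrier is counted from the separated molecules.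

So how high is the climb at the level of the geometries? It comes out as a 5.0 kcal/mol barrier in electronic energy above the separated molecules at B3LYP-D3(BJ)/def2-SVP in the gas phase. And what separates the two ends of the step? The calculation places there a reaction energy of -81.2 kcal/mol in electronic energy between the separate, relaxed molecules of the two sides at B3LYP-D3(BJ)/def2-SVP in the gas phase.

A sceptic cannot stop at one level, so the same structures go to the next one. What does the first single point report for the climb? Its answer is a 10.1 kcal/mol barrier in electronic energy above the separated molecules at B3LYP/6-31G(d)//B3LYP-D3(BJ)/def2-SVP in the gas phase. How large is the shift? Taken against the level of the geometries, in electronic energy in the gas phase, the change from B3LYP-D3(BJ)/def2-SVP to B3LYP/6-31G(d)//B3LYP-D3(BJ)/def2-SVP raises the barrier, counted from the separated molecules, by 5.1 kcal/mol. The two ends of the step, on this single point, are separated by a reaction energy of -73.4 kcal/mol in electronic energy between the separate, relaxed molecules of the two sides at B3LYP/6-31G(d)//B3LYP-D3(BJ)/def2-SVP in the gas phase.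

Now keep the basis set of the geometry level and change the functional: what comes of the climb? This single point yields a 4.6 kcal/mol barrier in electronic energy above the separated molecules at PBE0-D3(BJ)/def2-SVP//B3LYP-D3(BJ)/def2-SVP in the gas phase. What is the shift this time? Here, in electronic energy in the gas phase, the change from B3LYP-D3(BJ)/def2-SVP to PBE0-D3(BJ)/def2-SVP//B3LYP-D3(BJ)/def2-SVP moves the barrier, counted from the separated molecules, by 0.4 kcal/mol, which counts as about the same. The two ends stand apart by a reaction energy of -92.4 kcal/mol in electronic energy between the separate, relaxed molecules of the two sides at PBE0-D3(BJ)/def2-SVP//B3LYP-D3(BJ)/def2-SVP in the gas phase.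

One test remains, with functional and basis set both changed. What does it report for the two ends of the step? It brings a reaction energy of -83.7 kcal/mol in electronic energy between the separate, relaxed molecules of the two sides at ωB97M-V/def2-TZVP//B3LYP-D3(BJ)/def2-SVP in the gas phase. And for the climb? Here the answer is a 9.5 kcal/mol barrier in electronic energy above the separated molecules at ωB97M-V/def2-TZVP//B3LYP-D3(BJ)/def2-SVP in the gas phase. What shift does that make? Finally, in electronic energy in the gas phase, the change from B3LYP-D3(BJ)/def2-SVP to ωB97M-V/def2-TZVP//B3LYP-D3(BJ)/def2-SVP raises the barrier, counted from the separated molecules, by 4.5 kcal/mol.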